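`CS[C:1](=[S:4])[O:2][C@@H:6](C)[CH2:9]C#N>>CS[C:1]([SH:4])=[O:2].C/[CH:6]=[CH:9]\C#N`

`CS[C:1](=[S:4])[O:2][C@H:6](C)[CH2:9]C(C)C>>CS[C:1]([SH:4])=[O:2].CC(C)/[CH:9]=[CH:6]\C`

Read from left to right, both reactions drawn here are of one class: each is a Chugaev elimination.

The single change between the two structures lies on C6, which carries a cyanomethyl group in the cyanomethyl member and an isobutyl group in the isobutyl member. Each reactant is a methyl xanthate of a secondary alcohol: C1 bears a methylthio group, is double-bonded to S4 and is singly bonded to O2, and O2 is bonded to C6, which also bears a methyl group and a hydrogen. The changed group is attached directly to C6, an atom whose bond to O2 breaks. Its point of attachment is C9, the methylene carbon that bears H9, and the part that differs stands on C9: a cyano group in the cyanomethyl member, an isopropyl group in the isobutyl member. In both members, the H9-S4 bond forms, the H9-C9 bond breaks and the C6-O2 bond breaks. C9-C6 rises to a double bond, O2-C1 rises to a double bond, and C1-S4 drops to a single bond. At the transition state, S4, C1, O2, C6, C9 and H9 form a ring of six atoms. One product is common to both members: a dithiocarbonate in which C1 bears the methylthio group, S4-H9 as a thiol group and a double bond to O2. The other product is an alkene with its double bond between C6 and C9, bearing the methyl group on C6 and, on C9, the cyano group in the cyanomethyl member or the isopropyl group in the isobutyl member.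

Both kinds of energy rest on the geometries computed at B3LYP-D3(BJ)/def2-SVP, and the harmonic frequencies are computed there too; the level B3LYP-D3(BJ)/def2-SVP and the gas phase apply to every barrier here; a barrier means, for both members, the height above the reactant at its lowest located minimum; two barriers that lie 1.0 kcal/mol or less apart count as too close to call; 298.15 K and 1 atm, ideal gas, are the conditions of the free energies.

The cyanomethyl member comes to a barrier of 36.2 kcal/mol in electronic energy, the isobutyl member to one of 36.2 kcal/mol; to the tenth there is no gap: too close to call.

The barriers in free energy are 30.8 kcal/mol for the cyanomethyl member and 31.9 kcal/mol for the isobutyl member; the gap is 1.1 kcal/mol, and the lower barrier is the cyanomethyl member's.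

The barriers move by -5.4 kcal/mol for the cyanomethyl member and by -4.3 kcal/mol for the isobutyl member between electronic energy and free energy: the gap (the isobutyl member's barrier less the cyanomethyl member's) goes from 0.0 kcal/mol to +1.1 kcal/mol and so moves by 1.1 kcal/mol.

For the 75 pairs counted in this class, which 92 reactions make up, barriers move by 5.2 kcal/mol in the median, gaps by 0.6 kcal/mol, each taken without its sign; in eight of ten pairs the gap moves by 1.2 kcal/mol at most; where the gap is called in electronic energy, in 56 pairs, the order holds in free energy in 46, turns in none and is too close to call in 10; this pair is one of those counted.

Turning to a further pair of the class, the gap in free energy is usually found within 1.2 kcal/mol of the gap in electronic energy; a single barrier is another matter: its median move, 5.2 kcal/mol, is at least twice the gap's, 0.6 kcal/mol; the 1.2 kcal/mol comes from the spread of the gaps' moves and says nothing of the error of the harmonic treatment.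

The gap of this pair moves by 1.1 kcal/mol, which lies within the 1.2 kcal/mol that covers eight cases of ten; too close to call in electronic energy, the pair's order is called in free energy: the cyanomethyl member has the lower barrier.

How often such an estimate holds was counted on some computed cases of the class; for further cases it may hold less often.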